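Which bonds have to be made and broken in the step `CS[C:3](=[S:2])[O:4][C:5](C)(C)[CH:1](C)C>>CS[C:3]([SH:2])=[O:4].C[C:5](C)=[C:1](C)C`? H1-S2 forms. H1-C1 breaks. C5-O4 breaks.

As drawn, from left to right, this step is a Chugaev elimination.

What is the molecule on the left? The reactant `CS[C:3](=[S:2])[O:4][C:5](C)(C)[CH:1](C)C` is built round C3, which carries S2 by a double bond and O4 by a single bond. O4 links C3 to C5, and C5 is bonded to C1.

What sits at the reacting atoms besides these links? C3 bears a methylthio group. C5 bears two methyl groups. C1 bears two methyl groups and H1, its one hydrogen.

What stands on the right? There are two molecules. In the first, `CS[C:3](=[O:4])[SH:2]`, C3 is joined to O4 by a double bond and to S2 by a single bond, and S2 carries the former H1. The second, `C[C:5](C)=[C:1](C)C`, is an alkene with C5 and C1 as its doubly bonded carbons.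

Where does the hydrogen go? H1 passes from C1 to S2.

Which bonds join the same atoms on both sides and change in kind? C1-C5 rises to a double bond. O4-C3 rises to a double bond. C3-S2 drops to a single bond.

Reaction energies are differences between the separate, relaxed molecules of the two sides; the geometries come from B3LYP-D3(BJ)/def2-SVP and stay the same at both levels; all energies are electronic energies in the gas phase.

From B3LYP/def2-SVP to B3LYP-D3(BJ)/def2-SVP this step's reaction energy goes from 3.9 kcal/mol to 13.1 kcal/mol: the reaction energy shifts by +9.2 kcal/mol.

Within the class, over 148 counted steps, the same change of level shifts the reaction energy by +7.6 kcal/mol in the median, by +5.4 kcal/mol to +10.0 kcal/mol in eight of ten; among those counted, this step lies inside that span.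

Given a further step of the class, the estimate of the reaction energy at B3LYP-D3(BJ)/def2-SVP is the value at B3LYP/def2-SVP plus 7.6 kcal/mol, give or take 2.4 kcal/mol (how far that span reaches from its median); the margin is on the shift between the two levels alone, not on how accurate either level is.

For this step the rule yields 3.9 kcal/mol plus 7.6 kcal/mol, that is 11.5 kcal/mol; at B3LYP-D3(BJ)/def2-SVP the calculation gives 13.1 kcal/mol; the difference, 1.6 kcal/mol, is inside the margin.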